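How far along its path does the saddle point of this step lie, and how does that stand among steps of the same class?

Begin at the reactant end of the path, before any bond has started to change. As drawn, the reaction is `CC(=O)[CH:3]=[N+:6]=[N-:8].CS(=O)(=O)/[CH:5]=[CH:4]/C>>CC(=O)[C@H:3]1[N:6]=[N:8][C@H:5](S(C)(=O)=O)[C@H:4]1C`.

As drawn, from left to right, this step is a 1,3-dipolar cycloaddition of a diazo compound to an alkene.

Take the two molecules one at a time. The diazo compound, `CC(=O)[CH:3]=[N+:6]=[N-:8]`, holds a chain of three reacting atoms: C3, N6 and N8. C3 carries one hydrogen and an acetyl group, whose carbonyl carbon is bonded directly to C3. N6 bears the formal positive charge, and N8, the end atom of the chain, bears the formal negative charge. C3 is double-bonded to N6, and N6 is double-bonded to N8.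

The alkene, `CS(=O)(=O)/[CH:5]=[CH:4]/C`, has its double bond between C4 and C5. C5 carries one hydrogen and a methylsulfonyl group, attached through sulfur; that sulfur also holds two oxygens and a methyl group. C4 carries one hydrogen and a methyl group of its own.

Now read across the arrow. The alkene joins the chain at both of its ends. C3 meets C4, the carbon with the methyl group, and the new bond C3-C4 forms. N8 meets C5, the carbon with the methylsulfonyl group, and the new bond N8-C5 forms. Two bonds form, and none is marked as breaking. C3-N6 drops to a single bond, and C4-C5 drops to a single bond. N6-N8 is drawn as a double bond on both sides of the arrow, and the formal charges of the diazo compound are gone from the drawing of the product.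

The product, `CC(=O)[C@H:3]1[N:6]=[N:8][C@H:5](S(C)(=O)=O)[C@H:4]1C`, is a five-membered ring that runs C3, N6, N8, C5, C4 and back to C3. Each group stays on its carbon: the acetyl group on C3, the methyl group on C4, the methylsulfonyl group on C5. C3, C4 and C5 each keep one hydrogen and are drawn as stereocentres, and N6 and N8 carry no hydrogen.

At the saddle point, the reacting atoms form a ring of five atoms, and the carbonyl of the acetyl group is turned s-cis to the reacting C3-N6 bond.

A bond's progress is the share made of its change in Wiberg bond order from end to end of the path; the energies, electronic, in the gas phase, at B3LYP-D3(BJ)/def2-SVP, count from the complex of the two partners. This step's barrier is 22.7 kcal/mol and its reaction energy -14.5 kcal/mol. The saddle point in numbers: C3-C4 2.16 Å (bond order 0.41) and N8-C5 2.24 Å (bond order 0.33).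

38%: so far, on the mean, the two forming bonds have come at the saddle point; over 657 steps of the class, computed alike, the median is 34%, and the middle eight tenths run from 27% to 39%: this step lies at the upper edge of that span, within a point of its end. Cut in two at their median reaction energy, -23.3 kcal/mol, these steps part so: the more downhill half has its saddle points at a median of 32%, the other half at 37%: in this class the bonds have come less far at the saddle points of the more downhill steps; this step is of the less downhill half. Three classes computed alike, in the order of their median reaction energies, each with that median and with the median of how far the bonds have come at its saddle points: a 1,3-dipolar cycloaddition of a nitrile ylide to an alkyne, 46 steps: -91.5 kcal/mol, 16%; this step's class, 657 steps: -23.3 kcal/mol, 34%; a retro-hetero-Diels-Alder loss of carbon dioxide from a 3,6-dihydro-2-pyranone to a diene, 409 steps: -0.4 kcal/mol, 53%. Within 7 points of the median of this step's class: there lie eight of ten or more of its steps, and so much a next step of the class has to allow for; less far the more downhill that next step is. At the more reliable ωB97M-V/def2-TZVP the median reaction energy for this step's class would be about -31 kcal/mol in place of -23.3 kcal/mol.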